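Let us begin at the reactant end of the path, with both molecules on the board and each bond as drawn: `CCC[C:8]#[N+:9][S-:2].c1coc([CH:1]=[CH2:3])n1>>CCC[C:8]1=[N:9][S:2][CH2:3][C@H:1]1c1ncco1`.

On the left stands the nitrile sulfide `CCC[C:8]#[N+:9][S-:2]`. It has a propyl chain on C8, a triple bond from C8 to N9, and S2 joined to N9, with the formal positive charge on N9 and the formal negative charge on S2. On the right stands the alkene `[CH2:3]=[CH:1]c1ncco1`. Its ring has five members, one oxygen and one nitrogen among them, and a vinyl group hangs on the ring carbon between those two heteroatoms. C1 is the vinyl carbon attached to the ring, C3 is the terminal methylene, and a double bond joins them.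

Now we read the product, `CCC[C:8]1=[N:9][S:2][CH2:3][C@H:1]1c1ncco1`, against those two drawings. Two bonds form: C8-C1 and S2-C3. C8, the carbon end of the nitrile sulfide, goes to C1, and S2, its other end, goes to C3. The triple bond C8-N9 is drawn as a double bond on the right, and C1-C3 drops to a single bond. The new ring of the product has five members. C8 keeps its propyl chain and C1 keeps its ring, and the formal charges on N9 and S2 are gone from the drawing.

The step drawn here, read from left to right, is a 1,3-dipolar cycloaddition of a nitrile sulfide to an alkene.

What we want from the path is its height, where its top lies and how many stages it has. Two conventions go on the corner of the board. Barriers are counted from the complex of the two partners; unless something else is named they are given in electronic energy, in the gas phase, at B3LYP-D3(BJ)/def2-SVP. By bond order is meant the Wiberg bond order in the IAO basis, by charge the IAO charge.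

Now we follow the path forward from the reactant end, with our eyes on two pairs of atoms, C8 with C1 and S2 with C3. At 24% of the stretch of the path in which the bonds change the electronic energy at B3LYP-D3(BJ)/def2-SVP in the gas phase is 7.5 kcal/mol above the complex of the two partners, with C8-C1 at 2.50 Å (bond order 0.11), S2-C3 at 2.70 Å (0.20).

How high is the top of this climb? The calculation has a 9.8 kcal/mol barrier in electronic energy above the complex of the two partners at B3LYP-D3(BJ)/def2-SVP in the gas phase. Beside it stands an 11.6 kcal/mol barrier in electronic energy above the complex of the two partners at ωB97M-V/def2-TZVP//B3LYP-D3(BJ)/def2-SVP in the gas phase.

Where on the path does the transition state lie? The transition state lies at 42% of the stretch of the path in which the bonds change. Judged by how far the bond changes have come, the transition state is early.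

How many stages does the path have? The path has a single stage.

We return to the same pairs of atoms, C8 with C1 and S2 with C3. At 97% of the stretch of the path in which the bonds change the electronic energy at B3LYP-D3(BJ)/def2-SVP in the gas phase is 20.6 kcal/mol below the complex of the two partners, with C8-C1 at 1.63 Å (bond order 0.89), S2-C3 at 2.06 Å (0.89). At 97% of that stretch the path is not yet at its end: the energy there lies 9.3 kcal/mol above the minimum at the product end of the path. The step comes out with a -29.9 kcal/mol reaction energy in electronic energy between the minima at the two ends of the path at B3LYP-D3(BJ)/def2-SVP in the gas phase. This step's reaction energy is better taken from ωB97M-V/def2-TZVP, which on the same geometries gives -40.2 kcal/mol.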